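`C[C:1]#[N+:2][S-:4].C1C[C:5](=[O:7])C1`

Which bonds must be made and which broken, among C1, N2, S4, C5 and O7, in `C[C:1]#[N+:2][S-:4].C1C[C:5](=[O:7])C1>>C[C:1]1=[N:2][S:4][O:7][C:5]12CCC2`? As drawn, from left to right, this step is a 1,3-dipolar cycloaddition of a nitrile sulfide to a carbonyl group. This way round is one of two ways in which these two partners could add; calculation alone does not settle which way such partners take in an experiment.

The answer starts with two new bonds, C1-C5 and S4-O7, and with no bond gone outright. C1-N2 drops from a triple to a double bond, and C5-O7 drops to a single bond. On the left stands the nitrile sulfide `C[C:1]#[N+:2][S-:4]`: a methyl group on C1, a triple bond from C1 to N2, and S4 at the end of the chain, with a positive formal charge on N2 and a negative one on S4. Beside it stands cyclobutanone, `[O:7]=[C:5]1CCC1`, whose four-membered carbon ring holds the carbonyl carbon C5, doubly bonded to O7 and flanked by two ring methylene groups. On the right stands one uncharged molecule, `C[C:1]1=[N:2][S:4][O:7][C:5]12CCC2`. Its five-membered ring runs C1, N2, S4, O7, C5, and C5 is the atom it shares with the four-membered carbon ring.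

Both levels are run on one set of geometries, from B3LYP-D3(BJ)/def2-SVP; the comparison is of electronic energies in the gas phase; a reaction energy is the difference between the separate, relaxed molecules of the two sides. This step's reaction energy is -4.7 kcal/mol at B3LYP/def2-SVP and -12.5 kcal/mol at B3LYP-D3(BJ)/def2-SVP, a shift of -7.8 kcal/mol. Within the class, over 63 counted steps, the median shift is -7.3 kcal/mol and eight of ten fall between -9.4 kcal/mol and -5.6 kcal/mol; this step is not among those counted; it lies inside that span. On a further step of the class, take 7.3 kcal/mol off its reaction energy at B3LYP/def2-SVP to estimate the one at B3LYP-D3(BJ)/def2-SVP, usually to within 2.1 kcal/mol, that span's farthest reach from its median; the margin tells how well the one level can stand in for the other in this class, not how accurate either is. On this step: -4.7 kcal/mol less 7.3 kcal/mol gives -12.0 kcal/mol; the calculation at B3LYP-D3(BJ)/def2-SVP has -12.5 kcal/mol; the difference, 0.5 kcal/mol, is inside the margin.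

How often such an estimate holds was counted on some computed cases of the class; for further cases it may hold less often.

This step's reaction energy is better taken from ωB97M-V/def2-TZVP, which on the same geometries gives -22.4 kcal/mol.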